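Bonds to make in `Fc1ccc([N:9]=[N+:2]=[N-:4])cc1.COC(=O)OC[C:5]#[CH:7]>>COC(=O)OC[c:5]1[n:4][n:2][n:9](-c2ccc(F)cc2)[cH:7]1`: N9-C7 and N4-C5. Nothing is drawn as breaking. As drawn, from left to right, this step is a 1,3-dipolar cycloaddition of an azide to an alkyne. Reading the labels: N9 is the azide nitrogen on the fluorophenyl ring, N4 is the terminal azide nitrogen with the formal minus charge, and N2 stands between them with the formal plus charge. On the alkyne side, C7 is the terminal carbon and keeps its hydrogen, while C5 carries the methylene of the methyl carbonate arm. N9 therefore ends up bonded to C7, and N4 to C5. The drawn product ring has five atoms, three nitrogens and two carbons. Three old links stay inside it: N9-N2 and N2-N4 from the azide chain and C7-C5, drawn triple in the alkyne.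

The saddle point and the minima on both sides were optimised at B3LYP-D3(BJ)/def2-SVP, and every other level here is a single point on those same geometries. How high is the barrier at the level that found the structures? What do the other levels give for this saddle point? And how far does each one stand from the number at the geometry's own level?

The level is B3LYP-D3(BJ)/def2-SVP in the gas phase, the energies are given in electronic energy and a barrier is counted from the separated molecules, unless something else is named. The saddle point carries a 12.5 kcal/mol barrier above the separated molecules, in electronic energy at B3LYP-D3(BJ)/def2-SVP in the gas phase.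

Now the single points, one functional at a time. The calculation starts this series with a 16.5 kcal/mol barrier above the separated molecules, in electronic energy at B3LYP/6-31G(d)//B3LYP-D3(BJ)/def2-SVP in the gas phase. Same functional, other basis set, and the structures carry a 17.9 kcal/mol barrier above the separated molecules, in electronic energy at B3LYP/def2-SVP//B3LYP-D3(BJ)/def2-SVP in the gas phase. Switching functional brings a 16.3 kcal/mol barrier above the separated molecules, in electronic energy at M06-2X/6-31G(d)//B3LYP-D3(BJ)/def2-SVP in the gas phase. That functional with its other basis set yields a 20.6 kcal/mol barrier above the separated molecules, in electronic energy at M06-2X/def2-TZVP//B3LYP-D3(BJ)/def2-SVP in the gas phase. The remaining functional comes with a 20.1 kcal/mol barrier above the separated molecules, in electronic energy at ωB97X-D/def2-TZVP//B3LYP-D3(BJ)/def2-SVP in the gas phase.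

Now the two ends of the step, levels in the same order. The geometry's own level has a reaction energy that comes to -75.8 kcal/mol between the separate, relaxed molecules of the two sides, in electronic energy at B3LYP-D3(BJ)/def2-SVP in the gas phase. The first single point gives a reaction energy that comes to -71.5 kcal/mol between the separate, relaxed molecules of the two sides, in electronic energy at B3LYP/6-31G(d)//B3LYP-D3(BJ)/def2-SVP in the gas phase. Its partner on the other basis set gives a reaction energy that comes to -69.6 kcal/mol between the separate, relaxed molecules of the two sides, in electronic energy at B3LYP/def2-SVP//B3LYP-D3(BJ)/def2-SVP in the gas phase. The third single point has a reaction energy that comes to -81.2 kcal/mol between the separate, relaxed molecules of the two sides, in electronic energy at M06-2X/6-31G(d)//B3LYP-D3(BJ)/def2-SVP in the gas phase. The fourth has a reaction energy that comes to -72.5 kcal/mol between the separate, relaxed molecules of the two sides, in electronic energy at M06-2X/def2-TZVP//B3LYP-D3(BJ)/def2-SVP in the gas phase. The fifth comes to a reaction energy that comes to -74.7 kcal/mol between the separate, relaxed molecules of the two sides, in electronic energy at ωB97X-D/def2-TZVP//B3LYP-D3(BJ)/def2-SVP in the gas phase.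

Back to the saddle point, for the shifts against the geometry's own level. In electronic energy in the gas phase, the change from B3LYP-D3(BJ)/def2-SVP to B3LYP/6-31G(d)//B3LYP-D3(BJ)/def2-SVP raises the barrier, counted from the separated molecules, by 4.0 kcal/mol. In electronic energy in the gas phase, the change from B3LYP-D3(BJ)/def2-SVP to M06-2X/6-31G(d)//B3LYP-D3(BJ)/def2-SVP raises the barrier, counted from the separated molecules, by 3.8 kcal/mol. In electronic energy in the gas phase, the change from B3LYP-D3(BJ)/def2-SVP to M06-2X/def2-TZVP//B3LYP-D3(BJ)/def2-SVP raises the barrier, counted from the separated molecules, by 8.1 kcal/mol. In electronic energy in the gas phase, the change from B3LYP-D3(BJ)/def2-SVP to ωB97X-D/def2-TZVP//B3LYP-D3(BJ)/def2-SVP raises the barrier, counted from the separated molecules, by 7.6 kcal/mol.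

One term of the geometry's own level gets a line to itself. At B3LYP-D3(BJ)/def2-SVP, in electronic energy, the D3(BJ) dispersion term lowers the barrier, counted from the separated molecules, by 5.4 kcal/mol.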